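`c1ccc([C:4]#[N+:2][CH2-:9])cc1.Fc1ccccc1[C:1]#[CH:3]`

Two bonds to make, C4-C3 and C9-C1, across `c1ccc([C:4]#[N+:2][CH2-:9])cc1.Fc1ccccc1[C:1]#[CH:3]>>Fc1ccccc1[C:1]1=[CH:3][C:4](c2ccccc2)=[N:2][CH2:9]1`. The step drawn here, read from left to right, is a 1,3-dipolar cycloaddition of a nitrile ylide to an alkyne. The ylide `c1ccc([C:4]#[N+:2][CH2-:9])cc1` is a chain of three heavy atoms, C4, N2 and C9. C4 carries an unsubstituted phenyl ring and is triply bonded to N2, which bears the formal plus charge. N2 is singly bonded to C9, a methylene end with the formal minus charge. The alkyne `Fc1ccccc1[C:1]#[CH:3]` has its triple bond between C3 and C1. C3 is the terminal carbon and carries one hydrogen. C1 is the internal carbon and carries a phenyl ring with fluorine on the ring carbon next to the point of attachment. The product `Fc1ccccc1[C:1]1=[CH:3][C:4](c2ccccc2)=[N:2][CH2:9]1` has a five-membered ring of one nitrogen and four carbons, and it carries no formal charges. C4-C3 is a new bond, joining the phenyl-bearing carbon of the ylide to the terminal alkyne carbon. C9-C1 is the other new bond, joining the methylene end to the aryl-bearing alkyne carbon, and it closes the ring. No drawn bond breaks outright. C4 and N2 are doubly bonded in the product. C3-C1, a triple bond in the alkyne, is a double bond in the product. The geometries come from B3LYP-D3(BJ)/def2-SVP and stay the same at both levels; electronic energies in the gas phase are used throughout; each reaction energy is taken between the separate, relaxed molecules of the two sides. At B3LYP/def2-SVP this step's reaction energy is -88.4 kcal/mol; at B3LYP-D3(BJ)/def2-SVP it is -95.8 kcal/mol; that is a shift of -7.4 kcal/mol. Over 296 counted steps of this class, the shift has its median at -7.3 kcal/mol; -9.4 kcal/mol to -5.8 kcal/mol holds eight of ten; this step, one of those counted, lies inside that span. With a further step of this class in hand, take 7.3 kcal/mol off the value at B3LYP/def2-SVP, and the result estimates that step's reaction energy at B3LYP-D3(BJ)/def2-SVP, usually to within 2.1 kcal/mol (how far that span reaches from its median); that margin is on the change of level alone. For this step the rule yields -88.4 kcal/mol less 7.3 kcal/mol, that is -95.7 kcal/mol, against -95.8 kcal/mol at B3LYP-D3(BJ)/def2-SVP, a gap of 0.1 kcal/mol, inside the margin.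

How often such an estimate holds was counted on some computed cases of the class; for further cases it may hold less often.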